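As drawn, the reacting atoms of this case carry different groups: `O=C1CC[N+:8](=[CH2:3])[N-:7]1.CO[C:9](C)=[CH2:1]>>CO[C@@:9]1(C)[N:7]2C(=O)CC[N:8]2[CH2:3][CH2:1]1`. C3 is a methylene end doubly bonded to the positively charged N8, and N8 is joined to N7, which bears the negative charge and sits next to the ring carbonyl group. C1 is a second methylene end, doubly bonded to C9, and C9 bears a methoxy group and a methyl group. Partner A is `[CH2:3]=[N+:8]1CCC(=O)[N-:7]1`, which bears C3, N7 and N8, and partner B is `[CH2:1]=[C:9](C)OC`, which bears C1 and C9. The step drawn here, read from left to right, is a 1,3-dipolar cycloaddition of an azomethine imine to an alkene. Two bonds form, C3-C1 and N7-C9. C3-N8 drops to a single bond, and C1-C9 drops to a single bond.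

What might one conclude from the structures alone? The forecaster reasoned that the methoxy group would push electron density onto C1 and leave C9 to carry positive charge. C3 was expected to be the electrophilic end of the dipole, and N7 was expected to be the nucleophilic end. The forecaster concluded that C1 would attack C3 first. The forecaster argued that C9 and N7 would meet more awkwardly than the two methylene carbons. The forecaster inferred that C3-C1 would be further along at the transition state and would have the length of a partially formed carbon-carbon bond. N7-C9 was expected to remain a longer contact. The forecaster thought that bringing two molecules together would raise the free-energy barrier, and that the approach at C9 would raise it too.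

What does the saddle point look like? The path runs in one stage, and the transition state has a single imaginary frequency of 309i cm-1. Its geometry has 2.15 Å for C3-C1 and 2.57 Å for N7-C9 at the transition state. For the carbon-carbon contact, the forecast of 2.15 Å for C3-C1 turned out exactly right, which counts as a hit. The forecast of 2.50 Å for N7-C9 turned out 0.07 Å too short, which counts as a hit. For comparison, the finished ring has a C3-C1 distance of 1.53 Å at the product end of the path and an N7-C9 distance of 1.46 Å.

The bond orders are of Wiberg's kind, in the IAO basis and the charges are IAO charges, at B3LYP-D3(BJ)/def2-SVP. How far has each bond come? The optimised structure has C3-C1 with a bond order of 0.39 at the transition state and N7-C9 with a bond order of 0.14. The two drawn double bonds stand at that point with C3-N8 with a bond order of 1.39 and C1-C9 with a bond order of 1.46. On average the two forming bonds stand at 27% of their change in bond order, and the transition state is early. Along the path N7-C9 lags behind C3-C1. Between the two forming bonds, the blind forecast that C3-C1 would be further along than N7-C9 at the transition state holds: at the transition state, C3-C1 is further along than N7-C9.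

Which partner supplies electrons at this point? Partner B has given up 0.15 e of charge at the transition state. On the orbital side, the gap from the HOMO of partner B to the LUMO of partner A at B3LYP-D3(BJ)/def2-SVP, 4.3 eV, is smaller than the gap from the HOMO of partner A to the LUMO of partner B at B3LYP-D3(BJ)/def2-SVP, 7.0 eV.

Now to the energies: what follows is free energy (low modes after Grimme, 1 atm) at ωB97M-V/def2-TZVP on geometries from B3LYP-D3(BJ)/def2-SVP in the gas phase, with each barrier counted from the separated molecules, wherever nothing else is named. What does it cost to bend each partner into shape? The electronic distortion energy of partner B at B3LYP-D3(BJ)/def2-SVP in the gas phase, 11.7 kcal/mol, is smaller than that of partner A, 13.0 kcal/mol. The two distorted partners then meet with an electronic interaction energy of -23.8 kcal/mol between the two distorted partners at the transition state at B3LYP-D3(BJ)/def2-SVP in the gas phase.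

How high is the climb from the separated molecules? The calculation arrives at a barrier that comes to 22.8 kcal/mol in free energy (low modes after Grimme, 1 atm) above the separated molecules at ωB97M-V/def2-TZVP//B3LYP-D3(BJ)/def2-SVP in the gas phase. The blind forecast of 21.0 kcal/mol for the barrier in free energy (low modes after Grimme, 1 atm) above the separated molecules at ωB97M-V/def2-TZVP//B3LYP-D3(BJ)/def2-SVP in the gas phase turned out 1.8 kcal/mol too low, which counts as a hit. The step closes with a reaction energy that comes to -24.5 kcal/mol in free energy (low modes after Grimme, 1 atm) between the separate, relaxed molecules of the two sides at ωB97M-V/def2-TZVP//B3LYP-D3(BJ)/def2-SVP in the gas phase.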